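`COC(OC)[C:5](=[C:6]=[O:8])[C:2](C)=[O:9].C[CH:4]=[O:3]>>COC(OC)[C:5]1=[C:2](C)[O:9][C@H:4](C)[O:3][C:6]1=[O:8]`

`COC(OC)[C:5](=[C:6]=[O:8])[C:2](C)=[O:9].FC(F)(F)[CH:4]=[O:3]>>COC(OC)[C:5]1=[C:2](C)[O:9][C@@H:4](C(F)(F)F)[O:3][C:6]1=[O:8]`

The two reactions shown share their class: either one, taken from left to right as drawn, is a [4+2] cycloaddition of an alpha-oxoketene with a carbonyl compound to a 1,3-dioxin-4-one.

Both members have the same alpha-oxoketene on the left-hand side: C5 carries a dimethoxymethyl group and is double-bonded to C6, which is double-bonded to O8, and C5 is also bonded to C2, a carbonyl carbon that bears a methyl group and a double bond to O9. Beside this molecule stands an aldehyde, whose carbon C4 bears a hydrogen and a double bond to O3. The right-hand side of each reaction is one molecule with a six-membered ring. That ring runs C5, C2, O9, C4, O3, C6 and back to C5, and O8 stands outside it, on C6. In both members the right-hand side has two bonds that the left-hand side lacks: O9-C4 and C6-O3. No pair of bonded atoms is parted. O9-C2 drops to a single bond, C5-C6 drops to a single bond, C4-O3 drops to a single bond, and C2-C5 rises to a double bond. The one group changed stands on C4: a methyl group in the methyl member, a trifluoromethyl group in the trifluoromethyl member. On the left-hand side it is bonded to the aldehyde carbon. On the right-hand side it is bonded to the ring carbon between O9 and O3. On both sides, then, it sits directly on an atom whose bonds change.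

Reactants and products keep the structures optimised at B3LYP-D3(BJ)/def2-SVP, where their harmonic frequencies are computed as well; which member has the lower, that is the more negative, reaction energy is said only for differences above 1.0 kcal/mol; the reaction energies compared come from the single level B3LYP-D3(BJ)/def2-SVP, for the gas phase; a reaction energy is, for both members, the difference between the separate, relaxed molecules of the two sides, left-hand side subtracted from right-hand side; in the free energies the temperature is 298.15 K and each molecule is an ideal gas at 1 atm; where two molecules become one, the free motion of two is traded for vibration in one, and the entropy so lost puts the reaction energy in free energy above the electronic one.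

In electronic energy the reaction energy of the methyl member is -35.4 kcal/mol and that of the trifluoromethyl member -36.0 kcal/mol: a difference of 0.6 kcal/mol, too close to call.

In free energy the methyl member shows a reaction energy of -14.9 kcal/mol, the trifluoromethyl member one of -16.7 kcal/mol; the two differ by 1.8 kcal/mol, with the trifluoromethyl member the lower.

The difference, the trifluoromethyl member's reaction energy less the methyl member's, is itself a reaction energy: that of a formal exchange, the trifluoromethyl member's reaction run forwards and the methyl member's run backwards.

Between electronic energy and free energy the shifts in reaction energy are +20.5 kcal/mol for the methyl member, +19.3 kcal/mol for the trifluoromethyl member; the difference was -0.6 kcal/mol and becomes -1.8 kcal/mol: a change of 1.2 kcal/mol.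

In this class, where 824 pairs of 468 reactions are counted, this change of the kind of energy shifts a reaction energy by 19.7 kcal/mol and the difference within a pair by 0.4 kcal/mol, median sizes; in eight pairs out of ten the difference changes by at most 0.8 kcal/mol; a lower member is named in electronic energy in 551 pairs; in free energy that member stays lower in 498, gives way in 3, and the call is too close in 50; this pair is one of the pairs counted for the class.

In the case of one more pair from this class, the difference in free energy can be put equal to the one in electronic energy, a rule that is off by 0.8 kcal/mol or less eight times out of ten; the ranking is kept in 498 of 551 ranked pairs; for a single reaction energy the median shift is 19.7 kcal/mol: at least twice a difference's 0.4 kcal/mol; the accuracy of the harmonic treatment is not what these counts test.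

For this pair the rule is off by 1.2 kcal/mol, a miss outside the 0.8 kcal/mol that covers eight pairs in ten; no ranking can be given in electronic energy; in free energy the trifluoromethyl member is the lower.

How often such an estimate holds was counted on some computed cases of the class; for further cases it may hold less often.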